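In `CC[C+]([CH:7]=[CH2:3])/[CH:9]=[CH:8]/CC>>CCC1=[CH:9][C@@H:8](CC)[CH2:3][CH+:7]1` the bond to be made is C3-C8, which joins the methylene end C3 to C8, the carbon bearing an ethyl group. C3-C7 and C9-C8, both drawn double on the left, each drops to a single bond. The left-hand species is an open chain around a cationic carbon that carries three groups: an ethyl group, the arm through C7 to C3, and the arm through C9 to C8. The drawing on the right holds a five-membered ring. Its formal charge stands on C7, and its ring double bond links C9 to the carbon with the other ethyl group, the former cationic centre. C8 is a stereocentre in that drawing, with a hydrogen, its ethyl group, C3 and C9 as its four neighbours. No hydrogen moves in the drawing: C3 has two on both sides of the arrow, and C7, C9 and C8 have one each. Both ethyl groups stay on the atoms that carry them on the left.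

The step drawn here, read from left to right, is a 4 pi electrocyclic ring closure of a pentadienyl cation.

The structures fix which atoms take part; they leave open the energy of the path and the place of its highest point. For what comes next, unless something else is named, an energy here is an electronic energy at B3LYP-D3(BJ)/def2-SVP in the gas phase, and a barrier is counted from the minimum at the reactant end of the path. Likewise, bond orders are Wiberg bond orders in the IAO basis and charges are IAO charges. Along the path the bonds change in one stage.

The pair to watch is C3 and C8, the ends of the new bond. In the calculation, 3% into the stretch of the path in which the bonds change, the electronic energy at B3LYP-D3(BJ)/def2-SVP in the gas phase stands at 4.3 kcal/mol above the minimum at the reactant end of the path; C3-C8 is 2.69 Å long (bond order 0.11).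

Where does the transition state lie on this stretch? The transition state lies at 55% of the stretch of the path in which the bonds change. How high is the barrier? The calculation gives a barrier in electronic energy above the minimum at the reactant end of the path at B3LYP-D3(BJ)/def2-SVP in the gas phase that comes to 9.9 kcal/mol, and beside it stands a barrier in electronic energy above the minimum at the reactant end of the path at ωB97M-V/def2-TZVP//B3LYP-D3(BJ)/def2-SVP in the gas phase that comes to 8.3 kcal/mol. How far has the bond change come by then? Judged by how far the bond change has come at the transition state, 37% (under 40% early, over 60% late), the transition state is early; the per cent of the stretch says where it lies on the way, which is another measure. Where along the stretch does C3-C8 reach the midpoint of its change? C3-C8 reaches half of its change at 63% of the stretch of the path in which the bonds change. What length and bond order does C3-C8 have at the transition state? 55% into the stretch of the path in which the bonds change, the electronic energy at B3LYP-D3(BJ)/def2-SVP in the gas phase stands at 9.9 kcal/mol above the minimum at the reactant end of the path; C3-C8 is 2.13 Å long (bond order 0.41).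

The point at 55% of that stretch is not the path's end: its energy stands 20.0 kcal/mol above the minimum at the product end of the path. The step has a -10.1 kcal/mol reaction energy in electronic energy between the minima at the two ends of the path at B3LYP-D3(BJ)/def2-SVP in the gas phase.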